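Bonds to track in `C/[N:2]=[CH:5]/[CH:7]=[C:4](/c1c(F)c(F)c(F)c(F)c1F)[O:1][C:9](C)=O>>C[N:2](/[CH:5]=[CH:7]\[C:4](c1c(F)c(F)c(F)c(F)c1F)=[O:1])[C:9](C)=O`: N2-C9 forms and O1-C9 breaks. The step drawn here, read from left to right, is a 1,5-shift of an acyl group from oxygen to nitrogen.

Reactant first. It's an open chain: N2 is double-bonded to C5, C5 is singly bonded to C7, C7 is double-bonded to C4, and O1 sits on C4. That makes an imine at one end and an enol ester at the other, joined through C5-C7. Neither side of the reaction has a formal charge. N2 carries a methyl group. C5 and C7 carry one hydrogen each. C4 carries the pentafluorophenyl ring, a six-membered carbon ring with a fluorine on each of its five remaining positions. O1 carries the acetyl group: C9 holds a methyl group and a carbonyl oxygen besides O1. That carbonyl oxygen has no label and changes no bond in this step; the ring and the two methyl groups also change no bond.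

Stereo as drawn: the methyl group on N2 and C7 are trans across N2-C5. Across C7-C4, O1 is cis to C5 and the ring is trans to it. N2 and C9 share no bond in the reactant; the path between them runs through C5, C7, C4 and O1.

Now the order changes. C5-C7 rises to a double bond, and so does C4-O1. N2-C5 drops to a single bond, and so does C7-C4.

New in the product: N2 bears the acetyl group as an amide nitrogen, C4 is a ketone carbon still holding the ring, and N2 and C4 stand cis across the C5-C7 double bond.

Barriers from the reactant at its lowest located minimum, in electronic energy, in the gas phase, on geometries optimised at B3LYP-D3(BJ)/def2-SVP. 14.0 kcal/mol at M06-2X/def2-TZVP, 13.2 kcal/mol at ωB97M-V/def2-TZVP: this step's barrier moves by -0.8 kcal/mol between the two. Over 64 steps of the class, computed alike, that change has a median of -0.8 kcal/mol; its middle eight tenths run from -1.8 kcal/mol to -0.5 kcal/mol: this step lies inside that span. Add the class's median to a barrier at M06-2X/def2-TZVP: in eight of ten or more of these steps the sum lay within 1.0 kcal/mol of the barrier at ωB97M-V/def2-TZVP; on a next step of the class allow for as much. Held against this step: the sum, 13.2 kcal/mol, lies 0.0 kcal/mol from the barrier at ωB97M-V/def2-TZVP, 13.2 kcal/mol: inside the allowance.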